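Start with the bonds. I have `Fc1ccc([N:2]=[N+:5]=[N-:8])cc1.COC[C:4]#[CH:7]>>COC[c:4]1[n:2](-c2ccc(F)cc2)[n:5][n:8][cH:7]1`. N2-C4 has to form. N8-C7 has to form. As drawn, no bond breaks. N2 carries the fluorophenyl ring, C4 carries the methoxymethyl group, and C7 carries the hydrogen. The product holds a five-membered ring. As drawn, from left to right, this step is a 1,3-dipolar cycloaddition of an azide to an alkyne.

Now I fix the structures. The saddle point and the minima on both sides were optimised at B3LYP-D3(BJ)/def2-SVP, and every other level I use is a single point on those structures. Two questions are open. How high is the barrier at the level of the geometry? How far does that number differ from level to level? One convention comes before any number: unless something else is named, an energy here is an electronic energy at B3LYP-D3(BJ)/def2-SVP in the gas phase and a barrier is counted from the separated molecules.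

I begin at home. The calculation gives a barrier of 10.1 kcal/mol in electronic energy above the separated molecules at B3LYP-D3(BJ)/def2-SVP in the gas phase. For the step as a whole I write down a reaction energy of -74.7 kcal/mol in electronic energy between the separate, relaxed molecules of the two sides at B3LYP-D3(BJ)/def2-SVP in the gas phase. Those are my two reference numbers.

I take the levels name by name. First I find a barrier of 14.4 kcal/mol in electronic energy above the separated molecules at PBE0-D3(BJ)/def2-TZVP//B3LYP-D3(BJ)/def2-SVP in the gas phase. The two sides of the step stand apart by a reaction energy of -76.7 kcal/mol in electronic energy between the separate, relaxed molecules of the two sides at PBE0-D3(BJ)/def2-TZVP//B3LYP-D3(BJ)/def2-SVP in the gas phase. I note the shift at once. Set against B3LYP-D3(BJ)/def2-SVP, PBE0-D3(BJ)/def2-TZVP//B3LYP-D3(BJ)/def2-SVP raises the barrier, counted from the separated molecules, by 4.3 kcal/mol; both barriers are in electronic energy in the gas phase.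

Next name, with its first basis set. The saddle point now comes out with a barrier of 14.6 kcal/mol in electronic energy above the separated molecules at M06-2X/6-31G(d)//B3LYP-D3(BJ)/def2-SVP in the gas phase. The full step carries a reaction energy of -79.8 kcal/mol in electronic energy between the separate, relaxed molecules of the two sides at M06-2X/6-31G(d)//B3LYP-D3(BJ)/def2-SVP in the gas phase. I write the shift beside them. Set against B3LYP-D3(BJ)/def2-SVP, M06-2X/6-31G(d)//B3LYP-D3(BJ)/def2-SVP raises the barrier, counted from the separated molecules, by 4.5 kcal/mol; both barriers are in electronic energy in the gas phase.

I keep the name before the slash and swap the part behind it. My note for the saddle point is a barrier of 17.1 kcal/mol in electronic energy above the separated molecules at M06-2X/6-311+G(d,p)//B3LYP-D3(BJ)/def2-SVP in the gas phase. For the step I note a reaction energy of -73.5 kcal/mol in electronic energy between the separate, relaxed molecules of the two sides at M06-2X/6-311+G(d,p)//B3LYP-D3(BJ)/def2-SVP in the gas phase. Again the shift. Set against B3LYP-D3(BJ)/def2-SVP, M06-2X/6-311+G(d,p)//B3LYP-D3(BJ)/def2-SVP raises the barrier, counted from the separated molecules, by 7.0 kcal/mol; both barriers are in electronic energy in the gas phase.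

One name remains, and I run it the same way. The calculation there has a barrier of 14.5 kcal/mol in electronic energy above the separated molecules at ωB97X-D/def2-SVP//B3LYP-D3(BJ)/def2-SVP in the gas phase. The step stands at a reaction energy of -81.4 kcal/mol in electronic energy between the separate, relaxed molecules of the two sides at ωB97X-D/def2-SVP//B3LYP-D3(BJ)/def2-SVP in the gas phase. I record the shift. Set against B3LYP-D3(BJ)/def2-SVP, ωB97X-D/def2-SVP//B3LYP-D3(BJ)/def2-SVP raises the barrier, counted from the separated molecules, by 4.4 kcal/mol; both barriers are in electronic energy in the gas phase.

Last, I swap the basis set again. The saddle point carries a barrier of 16.8 kcal/mol in electronic energy above the separated molecules at ωB97X-D/6-311+G(d,p)//B3LYP-D3(BJ)/def2-SVP in the gas phase. The step carries a reaction energy of -75.5 kcal/mol in electronic energy between the separate, relaxed molecules of the two sides at ωB97X-D/6-311+G(d,p)//B3LYP-D3(BJ)/def2-SVP in the gas phase. One shift is left to write down. Set against B3LYP-D3(BJ)/def2-SVP, ωB97X-D/6-311+G(d,p)//B3LYP-D3(BJ)/def2-SVP raises the barrier, counted from the separated molecules, by 6.7 kcal/mol; both barriers are in electronic energy in the gas phase.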